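`[CH3:6][OH:7].COC/[N:2]=[CH:5]/c1ccccc1>>[CH2:6]=[O:7].COC[NH:2][CH2:5]c1ccccc1`

`[CH3:6][OH:7].CCC/[N:2]=[CH:5]/c1ccccc1>>[CH2:6]=[O:7].CCC[NH:2][CH2:5]c1ccccc1`

Taken from left to right as drawn, each of the two reactions is an uncatalysed transfer of two hydrogens from an alcohol to an imine.

The single change between the two structures is the group on N2: a methoxymethyl group in the methoxymethyl member, a propyl group in the propyl member. On the left-hand side of each reaction stand methanol, with H6 on C6 and H7 on O7, and an imine whose C5 carries the phenyl ring and is double-bonded to N2. On the right-hand side stand formaldehyde and a secondary amine, in which C5 is a benzylic methylene carbon bonded to N2. The right-hand side has two bonds that the left-hand side lacks, H6-C5 and H7-N2, and two bonds of the left-hand side are gone, H6-C6 and O7-H7. C6-O7 rises to a double bond, and C5-N2 drops to a single bond. The changed group stands directly on N2 on both sides of the reaction, attached through a methylene carbon that is one bond from N2 and two bonds from C5. At the next position along the chain, two bonds from N2 and three from C5, the methoxymethyl member has an oxygen and the propyl member a methylene carbon, each capped by a methyl group.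

Reactants and products keep the structures optimised at B3LYP-D3(BJ)/def2-SVP, where their harmonic frequencies are computed as well; lower means further towards the negative; at 1.0 kcal/mol or less apart, two reaction energies are too close to call; a reaction energy is, for both members, the difference between the separate, relaxed molecules of the two sides, left-hand side subtracted from right-hand side; what is compared throughout is the reaction energy at B3LYP-D3(BJ)/def2-SVP in the gas phase; in the zero-point-corrected energy each molecule's electronic energy is raised by the zero-point energy of its harmonic vibrations.

In electronic energy the methoxymethyl member shows a reaction energy of 0.4 kcal/mol, the propyl member one of 3.5 kcal/mol: the methoxymethyl member is lower in reaction energy by 3.1 kcal/mol.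

In the zero-point-corrected energy the reaction energy of the methoxymethyl member is 0.0 kcal/mol and that of the propyl member 3.1 kcal/mol; the two differ by 3.1 kcal/mol, with the methoxymethyl member the lower.

Subtracting the methoxymethyl member's reaction energy from the propyl member's gives the energy of a formal exchange: the propyl member's reaction forwards, the methoxymethyl member's backwards.

Between electronic energy and the zero-point-corrected energy the shifts in reaction energy are -0.4 kcal/mol for the methoxymethyl member, -0.4 kcal/mol for the propyl member: the difference stays at +3.1 kcal/mol, the same to the tenth.

From 126 reactions of this class 136 pairs were formed and counted: 0.2 kcal/mol is the median size of a difference's change, 0.3 kcal/mol that of a reaction energy's shift; in eight pairs out of ten the change is 0.3 kcal/mol or less; a lower member can be named in electronic energy in 93 pairs: in the zero-point-corrected energy the same member is lower in 92, the other in none, and the call is too close in 1; this pair was itself counted for the class.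

If a further pair from the class is to be judged, the difference in the zero-point-corrected energy can be put equal to the one in electronic energy, a rule that is off by 0.3 kcal/mol or less eight times out of ten; the ranking is kept in 92 of 93 ranked pairs; for a single reaction energy the median shift is 0.3 kcal/mol: above a difference's 0.2 kcal/mol, yet under twice that; the 0.3 kcal/mol reflects how the differences scatter, not how accurate the harmonic treatment is.

The rule holds exactly here: the difference is the same to the tenth at both settings; and the methoxymethyl member keeps the lower reaction energy from electronic energy to the zero-point-corrected energy.

How often such an estimate holds was counted on some computed cases of the class; for further cases it may hold less often.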